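Let us begin with what the forecaster had in front of it: the structures, the bonds that change, the level and the medium. What it lacked was any number from the calculation. We put the same thing on the board: `C[C:2]1=[C:8](Cl)[C:9](=[O:7])[C:5](=[O:3])[O:4]1>>C[C:2]([C:8](Cl)=[C:9]=[O:7])=[O:4].[C-:5]#[O+:3]`.

The step drawn here, read from left to right, is a loss of carbon monoxide from a furan-2,3-dione to an alpha-oxoketene.

Let us read the left side first. The ring has five atoms: O4, C2, C8, C9 and C5. C2 carries the methyl group, C8 carries the chlorine, and a double bond joins the two. C9 carries O7 and C5 carries O3, and these two carbonyl groups are directly bonded. C5 is flanked by O4 and C9. Two bonds break, O4-C5 and C5-C9, and C5 leaves with O3 as carbon monoxide. No bond forms. In the same step O4-C2 rises to a double bond, C9-C8 rises to a double bond, C5-O3 rises to a triple bond, and C8-C2 drops to a single bond.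

Now we follow the forecaster. The forecaster reasoned that lone pairs of the ring oxygen would feed the fragmentation. It thought the barrier should stay beneath that of a simple bond homolysis. The forecaster reasoned that the two adjacent carbonyls would already weaken C5-C9 in the reactant. Joining two carbonyl carbons, C5-C9 should be the weaker of the two and should stretch the further. The forecaster argued that O4-C5 would stretch less, because the ring oxygen would keep donating into C5 until the carbon monoxide had formed. The forecaster concluded that the transition state would be central, roughly midway along the coordinate.

Let us ask how high the climb is. Barriers are counted from the reactant at its lowest located minimum; unless something else is named they are given in electronic energy, in the gas phase, at B3LYP-D3(BJ)/def2-TZVP//B3LYP-D3(BJ)/def2-SVP. The calculation gives a barrier of 27.6 kcal/mol in electronic energy above the reactant at its lowest located minimum at B3LYP-D3(BJ)/def2-TZVP//B3LYP-D3(BJ)/def2-SVP in the gas phase. The blind forecast of 31.0 kcal/mol for the barrier in electronic energy above the reactant at its lowest located minimum at B3LYP-D3(BJ)/def2-TZVP//B3LYP-D3(BJ)/def2-SVP in the gas phase was 3.4 kcal/mol too high. For the step as a whole we have a 19.4 kcal/mol reaction energy in electronic energy between the separate, relaxed molecules of the two sides at B3LYP-D3(BJ)/def2-TZVP//B3LYP-D3(BJ)/def2-SVP in the gas phase.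

We turn to the geometry, and we take the ring bond to oxygen. Along the path we find O4-C5 measuring 1.39 Å at the reactant end of the path and O4-C5 measuring 2.16 Å at the transition state. The forecast of 1.60 Å for O4-C5 was 0.56 Å too short.

Then comes the bond between the two carbonyl carbons. Here we find C5-C9 measuring 1.56 Å at the reactant end of the path and C5-C9 measuring 2.15 Å at the transition state. The forecast of 2.10 Å for C5-C9 was 0.05 Å too short, which counts as a hit. But the guess that C5-C9 would stretch the further does not hold: O4-C5 has stretched more.

How far have the bonds come? Bond orders are Wiberg bond orders in the IAO basis and charges are IAO charges, at B3LYP-D3(BJ)/def2-SVP. The calculation assigns an O4-C5 bond order of 0.20 at the transition state and a C5-C9 bond order of 0.30. O4-C5 has covered 81% of the way to its product bond order, and C5-C9 has covered 66% of the way to its product bond order. On average the two breaking bonds stand at 73% of their change in bond order. Among the remaining bonds of the step we read an O4-C2 bond order of 1.65, a C9-C8 bond order of 1.44 and a C5-O3 bond order of 2.42. Alongside them stand a C8-C2 bond order of 1.14 and a C9-O7 bond order of 1.98. The path runs in one stage, and along the path C5-C9 lags behind O4-C5.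

And what is the character of this saddle point? The blind forecast that the transition state would be central does not hold: this is a late transition state.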